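Start with what sits on the reacting atoms in this reaction: `O=[C:9]=[C:2](Cl)Cl.[CH:7]#[CH:8]>>O=[C:9]1[C:2](Cl)(Cl)[CH:8]=[CH:7]1`. On the left you have the ketene `O=[C:9]=[C:2](Cl)Cl`. C2 carries two chlorine atoms and is double-bonded to C9, and C9 is double-bonded to the oxygen, so C9 has two double bonds and nothing else attached. What does the other partner bring? Just hydrogen: `[CH:7]#[CH:8]` is acetylene, with C7 and C8 joined by a triple bond and one hydrogen on each. C7 and C8 bear the same groups, so you have no choice of orientation to worry about.

Now read the labels across to the right-hand side. Which new bonds do you need? C2-C8 forms and C9-C7 forms, so two bonds form. What happens to the multiple bonds? C2-C9 drops to a single bond, and C7-C8, triple on the left, stands as a double bond on the right. The oxygen stays on C9, both chlorine atoms stay on C2, and each hydrogen stays on its carbon.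

What do you get? You get `O=[C:9]1[CH:7]=[CH:8][C:2]1(Cl)Cl`, a ring of four carbon atoms. Walk round it from the carbonyl carbon C9: you meet C2, then C8, then C7, and C7 is bonded back to C9. Now count the bonds at each atom as a check. C2 has two chlorine atoms and two ring neighbours, C9 has its oxygen and two ring neighbours, and C7 and C8 each have a hydrogen, a ring neighbour and their double bond.

How high is the barrier to joining these two molecules?

Energies are electronic, at B3LYP-D3(BJ)/def2-SVP; the barrier is counted from the complex of the two partners; each number in a solvent rests on single points at the gas-phase geometries and is set against the gas phase; 0.5 kcal/mol or less counts as about the same. For this step the calculation gives a barrier of 19.3 kcal/mol in the gas phase. The conductor-like model lowers the barrier by 4.0 kcal/mol in acetonitrile and lowers it by 2.1 kcal/mol in toluene. SMD lowers the barrier by 5.5 kcal/mol in acetonitrile and lowers it by 3.3 kcal/mol in toluene. Between the conductor-like model and SMD the barrier differs most for acetonitrile: by 1.5 kcal/mol, SMD's being the lower. Charges are IAO charges. The labelled atoms are C2 and C9 of the ketene and C7 and C8 of acetylene, and at them C2-C8 forms, C9-C7 forms, C2-C9 drops to a single bond and C7-C8 goes from a triple to a double bond. The labelled atoms bear 0.35 e less charge, whatever its sign, at the transition state than at the reactant end of the path. Take 100 steps computed alike whose labelled atoms bear over 0.10 e less charge, signs aside, at the transition state: acetonitrile in the conductor-like model lowers the barrier in 31 of them, leaves it about the same in 35 and raises it in 34; this step is among the 31 with the lower barrier; in SMD acetonitrile lowers this step's barrier.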